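Take this reaction and start with what sits on each reacting atom: `c1coc(/[CH:8]=[CH:2]/[CH:1]=[CH:3]/COC[CH:9]=[CH2:4])c1>>c1coc([C@H:8]2[CH2:4][C@H:9]3COC[C@H:3]3[CH:1]=[CH:2]2)c1`. C8 carries the furan ring, joined through the ring carbon next to the ring oxygen. C8 is double-bonded to C2, C2 is singly bonded to C1, and C1 is double-bonded to C3, so these four carbons make up a diene with the furan ring on one end. What sits on the other end? C3 carries a methylene group, that methylene leads to an ether oxygen, and a second methylene leads on to C9. C9 is double-bonded to C4, and C4 is a methylene end with only hydrogens on it. So you have a diene and a separate carbon-carbon double bond in one chain, linked by three atoms: two carbons and an oxygen.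

Which atoms end up joined? Look at the product and you find C3 bonded to C9 and C8 bonded to C4, so two bonds form. Count the ring that C3-C9 closes through the linking chain: C3, methylene, oxygen, methylene, C9. That makes five atoms, and the ether oxygen is one of them. Now count the other ring: C8, C2, C1, C3, C9, C4. That makes six carbons, so you are looking at a Diels-Alder cycloaddition inside one molecule. What becomes of the double bonds? In the product the one remaining double bond of the six-membered ring joins C1 and C2. The furan ring is drawn the same on both sides, and it now hangs on C8, a ring carbon between C2 and C4. C8, C9 and C3 are stereocentres in the product as drawn. How high is the barrier for this one step?

No structure was relaxed in a solvent: each number there rests on single points at the gas-phase geometries and is set against the gas phase; energies are electronic, at B3LYP-D3(BJ)/def2-SVP, the barrier counted from the minimum at the reactant end of the path; 0.5 kcal/mol or less counts as about the same. The calculation gives this step a barrier of 17.5 kcal/mol in the gas phase. The conductor-like model leaves the barrier unchanged to the tenth of a kcal/mol in acetonitrile and leaves it unchanged to the tenth of a kcal/mol in toluene: both count as about the same as in the gas phase. SMD raises the barrier by 0.4 kcal/mol in acetonitrile and raises it by 0.4 kcal/mol in toluene: both count as about the same as in the gas phase. For each solvent the two continuum models, the conductor-like one and SMD, give barriers within 0.5 kcal/mol of each other. By charge is meant the IAO charge. The labelled atoms are the four diene carbons C8, C2, C1 and C3 and the two alkene carbons C9 and C4, and at them C3-C9 and C8-C4 form, C1-C2 rises to a double bond, and C3-C1, C2-C8 and C9-C4 each drop to a single bond. Signs aside, the labelled atoms bear about as much charge at the transition state as at the reactant end of the path. Of every 100 steps computed alike whose labelled atoms bear about as much charge, signs aside, at the transition state, acetonitrile in the conductor-like model lowers the barrier in 46, leaves it about the same in 36 and raises it in 18: this step is one of the 36 with about the same barrier; in SMD acetonitrile leaves this step's barrier about the same.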